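We start where the forecaster started, at the drawing on our board: `F[C@H:8]([CH:6]=[CH2:2])[C@@H:3](F)[CH:5]=[CH2:7]>>F/[CH:8]=[CH:6]\[CH2:2][CH2:7]/[CH:5]=[CH:3]/F`. As drawn, from left to right, this step is a Cope rearrangement. Let us read the drawing slowly before we ask anything of it. C8 and C3 are bonded to each other, and each of the two carries one fluorine and one hydrogen. From C8 an alkene arm runs out through C6 to the methylene end C2; from C3 a second arm runs out through C5 to the methylene end C7. Going from left to right, C8-C3 breaks and C2-C7 forms. C6-C8 and C3-C5 rise to double bonds, while C2-C6 and C5-C7 drop to single bonds. Each fluorine therefore stands on a carbon of a double bond in the product.

The forecaster reasoned that the fluorines on C8 and C3 would pull density out of the single bond between them, and that this bond would then be easier to stretch. It argued that they should also help the allylic character that would develop on those two carbons. The forecaster expected a barrier somewhat below that of an unsubstituted diene of this type. The forecaster pictured the breaking bond as quite extended, and it expected the forming bond to stay long too. The forecaster judged that the forming bond would come out a little longer than the breaking bond. The forecaster concluded that making and breaking would stand at about the same stage, and that the transition state would lie centrally between reactant and product.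

Now we turn to the calculation, and we need common ground for the energies. The setting, unless another is named: electronic energy, ωB97M-V/def2-TZVP//B3LYP-D3(BJ)/def2-SVP, the gas phase, with a barrier measured from the reactant at its lowest located minimum. For the balance of the step we have a reaction energy that comes to -0.4 kcal/mol in electronic energy between the reactant and the product, each at its lowest located minimum at ωB97M-V/def2-TZVP//B3LYP-D3(BJ)/def2-SVP in the gas phase. For the climb itself, the calculation arrives at a barrier that comes to 39.7 kcal/mol in electronic energy above the reactant at its lowest located minimum at ωB97M-V/def2-TZVP//B3LYP-D3(BJ)/def2-SVP in the gas phase. The blind forecast of 31.0 kcal/mol for the barrier in electronic energy above the reactant at its lowest located minimum at ωB97M-V/def2-TZVP//B3LYP-D3(BJ)/def2-SVP in the gas phase came out 8.7 kcal/mol too low.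

Now to the ring. Six reacting atoms make it up, C2, C6, C8, C3, C5 and C7, and the calculation holds them in a chair at the saddle point. What happens to the bond that breaks? We read C8-C3 at 1.53 Å at the reactant end of the path and C8-C3 at 2.05 Å at the transition state. The forecast of 2.05 Å for C8-C3 came out exactly right, which counts as a hit. Across the ring we look at the new bond from the product side, with C2-C7 at 1.55 Å at the product end of the path and C2-C7 at 2.10 Å at the transition state. The forecast of 2.15 Å for C2-C7 came out 0.05 Å too long, which counts as a hit. Set side by side, C2-C7 at the transition state, 2.10 Å, is longer than C8-C3, 2.05 Å.

What moves at the saddle point? The optimised structure has a single imaginary frequency of 572i cm-1. Of the stretching of the two forming and breaking bonds in the imaginary mode, C2-C7 makes up 44%.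

To talk about the change in the bonds we need a yardstick on the board. The bond orders are of Wiberg's kind, in the IAO basis and the charges are IAO charges, at B3LYP-D3(BJ)/def2-SVP. At the saddle point the two bonds that form and break show a bond order of 0.46 for C2-C7 at the transition state and a bond order of 0.46 for C8-C3. The arm bonds that end up double carry a bond order of 1.38 for C6-C8 and a bond order of 1.37 for C3-C5. The arm bonds that end up single carry a bond order of 1.45 for C2-C6 and a bond order of 1.46 for C5-C7.

Now we ask how far each bond has travelled between the two ends of the path. C2-C7 has made 47% of its change in bond order, and C8-C3 has made 52% of its change in bond order. The two forming and breaking bonds have made 49% of their change in bond order on average. As for the course of the step, the path runs in one stage. That leaves the place of the saddle point on the path. The blind forecast that the transition state would be central holds: the transition state is central.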